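`C1CC1/[CH:8]=[CH:5]/[CH:1]=[CH2:2].C[N:9]=[O:6]>>C[N:9]1[CH2:2][CH:1]=[CH:5][C@@H:8](C2CC2)[O:6]1`

`[CH2:2]=[CH:1][CH:5]=[CH2:8].C[N:9]=[O:6]>>C[N:9]1[CH2:2][CH:1]=[CH:5][CH2:8][O:6]1`

Each of the two reactions drawn here, read from left to right, is a hetero-Diels-Alder reaction of a diene with a heterodienophile.

What stays the same in both reactions is the nitrosomethane partner: a methyl group on nitrogen N9, with N9 double-bonded to oxygen O6. The other partner is a four-carbon diene chain, C2, C1, C5, C8, with double bonds C2-C1 and C5-C8 joined by the single bond C1-C5. Two new bonds form in each reaction: C2-N9 closes at one end of the chain and C8-O6 closes at the other. C2-C1 drops to a single bond, C5-C8 drops to a single bond, N9-O6 drops to a single bond, and C1-C5 rises to a double bond. No bond breaks outright, and no atom leaves.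

The one group that is changed sits on C8, a reacting atom that gains the new bond to O6. In the cyclopropyl member, C8 carries a cyclopropyl ring and one hydrogen. In the hydrogen member, C8 carries a hydrogen in place of that ring, so the diene is plain butadiene. Each product is a six-membered ring of N9, C2, C1, C5, C8 and O6, with the methyl group on N9. The cyclopropyl member's product has its cyclopropyl ring on C8, next to O6; the hydrogen member's product has a methylene there.

The barriers are given in electronic energy, in the gas phase; gaps of 1.0 kcal/mol or less are left uncalled; both members' barriers are counted from the separated molecules; the energies at both levels rest on the geometries optimised at B3LYP-D3(BJ)/def2-SVP.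

At B3LYP-D3(BJ)/def2-SVP, the cyclopropyl member has a barrier of 2.8 kcal/mol and the hydrogen member one of 4.5 kcal/mol; the cyclopropyl member's is the lower by 1.7 kcal/mol.

The barriers at B3LYP-D3(BJ)/def2-TZVP are 6.8 kcal/mol for the cyclopropyl member and 8.5 kcal/mol for the hydrogen member, a gap of 1.7 kcal/mol with the cyclopropyl member as the lower.

From B3LYP-D3(BJ)/def2-SVP to B3LYP-D3(BJ)/def2-TZVP the cyclopropyl member's barrier moves by +4.0 kcal/mol and the hydrogen member's by +4.0 kcal/mol; the gap, the hydrogen member's barrier less the cyclopropyl member's, stays at +1.7 kcal/mol: unchanged to the tenth.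

Taking the counted pairs of the class together, 509 pairs of 516 reactions, the median size of a barrier's move is 3.8 kcal/mol, that of a gap's move 0.3 kcal/mol; 0.9 kcal/mol or less is the move of eight gaps in ten; the order that is called at B3LYP-D3(BJ)/def2-SVP, in 357 pairs, stands at B3LYP-D3(BJ)/def2-TZVP in 334, is turned round in 1 and is too close to call in 22; this pair is among those counted.

Turning to a further pair of the class, the gap at B3LYP-D3(BJ)/def2-SVP stands for the gap at B3LYP-D3(BJ)/def2-TZVP, give or take 0.9 kcal/mol in eight cases of ten; a single barrier is another matter: its median move, 3.8 kcal/mol, is at least twice the gap's, 0.3 kcal/mol; what is counted is what the change of level does to a pair's gap, not the error of either level.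

This pair's gap moves by 0.0 kcal/mol, within the allowance of 0.9 kcal/mol; and the order stands: the lower barrier is the cyclopropyl member's at B3LYP-D3(BJ)/def2-SVP and at B3LYP-D3(BJ)/def2-TZVP.

How often such an estimate holds was counted on some computed cases of the class; for further cases it may hold less often.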